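`CO/[CH:8]=[CH:3]/[CH2:2][SiH:4](C)C>>CO[C@@H:8]([CH:3]=[CH2:2])[SiH:4](C)C`

`CC(C)(C)/[CH:8]=[CH:3]/[CH2:2][SiH:4](C)C>>CC(C)(C)[C@H:8]([SiH:4](C)C)[CH:3]=[CH2:2]`

The pair shown is made of two reactions of a single class: from left to right as drawn, a 1,3-silyl shift of an allylsilane each time.

The single change between the two structures lies on C8: the methoxy member carries a methoxy group there, bonded through its oxygen, and the tert-butyl member a tert-butyl group, bonded through its quaternary carbon. On the left-hand side of each reaction stands an allylsilane: a dimethylsilyl group, whose silicon Si4 also bears one hydrogen, is attached to the methylene carbon C2, and C3 links C2 to the alkene carbon C8. On the right-hand side stands an isomer with a terminal vinyl unit, in which C8 is a stereocentre bearing one hydrogen, the silyl group and the varied group. For both members the bond changes are alike. The Si4-C8 bond forms and the Si4-C2 bond breaks. C2-C3 rises to a double bond, and C3-C8 drops to a single bond. The varied group sits directly on C8, an atom whose bonds change, on each side of the reaction; on the right-hand side it shares that carbon with Si4.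

The four reaction energies are electronic energies, computed at B3LYP-D3(BJ)/def2-SVP; in the solvent model no structure is relaxed again: reactants and products stand as optimised in the gas phase; both reaction energies are defined alike: the difference between the reactant and the product, each at its lowest located minimum, with the left-hand side subtracted; reaction energies are ranked with their signs, the more negative being the lower, and not ranked at 1.0 kcal/mol or less apart. The reaction energies in the gas phase are 8.2 kcal/mol (the methoxy member) and 4.2 kcal/mol (the tert-butyl member); the tert-butyl member's reaction energy is the lower of the two, by 4.0 kcal/mol. In a conductor-like polarizable continuum model of toluene the reaction energy of the methoxy member is 8.4 kcal/mol and that of the tert-butyl member 4.2 kcal/mol: a difference of 4.2 kcal/mol, and the tert-butyl member lies lower. The difference, the tert-butyl member's reaction energy less the methoxy member's, is itself a reaction energy: that of a formal exchange, the tert-butyl member's reaction run forwards and the methoxy member's run backwards. The step from the gas phase to the conductor-like model of toluene changes the reaction energy of the methoxy member by +0.2 kcal/mol and that of the tert-butyl member by 0.0 kcal/mol; the difference was -4.0 kcal/mol and becomes -4.2 kcal/mol: a change of 0.2 kcal/mol. Within the class (241 counted pairs from 183 reactions), the median sizes are 0.1 kcal/mol for the shift of a reaction energy and 0.1 kcal/mol for the change of a difference; in eight pairs out of ten the change stays at 0.3 kcal/mol or less; ranking is possible in the gas phase for 133 pairs: in the conductor-like model of toluene the ranking comes out the same in 127, opposite in none, too close to call in 6; this pair is part of that count. Given a further pair from this class, the difference in the conductor-like model of toluene can be put equal to the one in the gas phase, a rule that is off by 0.3 kcal/mol or less eight times out of ten; the lower member stays the lower in 127 of 133 pairs that can be ranked; single reaction energies are shifted no more than differences in this class: 0.1 kcal/mol against 0.1 kcal/mol in the median; whether the continuum model is right in itself, these counts do not say. The rule, applied to this pair, misses by 0.2 kcal/mol, within the 0.3 kcal/mol allowed; in the gas phase as in the conductor-like model of toluene, the lower reaction energy belongs to the tert-butyl member.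

How often such an estimate holds was counted on some computed cases of the class; for further cases it may hold less often.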